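Look at the two ring carbons in `CCC[C@@H:2]1[O:6][O:1][O:8][CH2:4]1>>[O+:8]([O-:1])=[CH2:4].CCC[CH:2]=[O:6]`: C2 carries a propyl group and one hydrogen and is drawn as a stereocentre, and C4 carries two hydrogens. As drawn, from left to right, this step is a cycloreversion of a primary ozonide to a carbonyl oxide and a carbonyl compound. What is the molecule on the left? It is the primary ozonide `CCC[C@H:2]1[CH2:4][O:8][O:1][O:6]1`, a five-membered ring in which C2 and C4 are bonded to each other and a chain of three oxygens, O6, O1 and O8, bridges them. What stands on the right? Two separate molecules: the carbonyl oxide `[CH2:4]=[O+:8][O-:1]`, built from C4, O8 and O1, and the aldehyde `CCC[CH:2]=[O:6]`, built from C2, O6 and the propyl group. Which bonds are gone? C4-C2 breaks, and O1-O6 breaks. Which bonds are new on the product side? C4-O8 rises to a double bond, and O6-C2 rises to a double bond. Where do you find formal charges? O8 carries the positive charge and O1 the negative charge.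

The geometries come from B3LYP-D3(BJ)/def2-SVP and stay the same at both levels; electronic energies in the gas phase are used throughout; reaction energies are differences between the separate, relaxed molecules of the two sides. At B3LYP-D3(BJ)/def2-SVP this step's reaction energy is 4.7 kcal/mol; at B3LYP-D3(BJ)/def2-TZVP it is 0.8 kcal/mol: the reaction energy shifts by -3.9 kcal/mol. Within the class, over 31 counted steps, the shift has its median at -5.3 kcal/mol; -6.1 kcal/mol to -4.4 kcal/mol holds eight of ten; this step is among those counted and lies over that span. Given a further step of the class, take 5.3 kcal/mol off the value at B3LYP-D3(BJ)/def2-SVP, and the result estimates its reaction energy at B3LYP-D3(BJ)/def2-TZVP; the margin is 0.9 kcal/mol, that span's farthest reach from its median; that margin is on the change of level alone. Worked on this step, 4.7 kcal/mol less 5.3 kcal/mol makes -0.6 kcal/mol; the value computed at B3LYP-D3(BJ)/def2-TZVP is 0.8 kcal/mol; 1.4 kcal/mol apart, outside the margin.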